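We begin with the bonds that change, and we draw them first: `[Rh+2:6]<-1<-2<-3<-4([O:1]C(C)=[O:3])(<-[n:5]5c(nncc5-c5[cH:4]cccc5)Cc5c6ccccc6[nH]c5)<-[c]5(C)[c]1([c-]2(C)[c]3([c]54C)C)C>>[Rh+2:6]<-1<-2<-3<-4<-5(<-[c]6(C)[c]5([c]4([c-]3(C)[c]62C)C)C)([c:4]2c(cccc2)-c2[n:5]1c(Cc1c3c(cccc3)[nH]c1)nnc2)<-[O:1]=C(C)[OH:3]`. By the drawing, Rh6-C4 and H4-O3 form, and C4-H4 breaks. The step is a metalation of an aromatic carbon by rhodium, with the proton passed to a bound carboxylate. Let us read the metal from the drawing, leg by leg. The ligands on Rh6 at the start include pentamethylcyclopentadienyl and acetate, and N5, a nitrogen of the triazine ring, sits on Rh6 as well. The aryl ring hangs from the triazine carbon beside N5, with C4 as its ortho carbon carrying H4, and the indolylmethyl group sits on the other carbon beside N5. At the end, C4 and N5 both sit on Rh6 in a metallacycle, and O1 stays on Rh6, now in acetic acid. A neural network potential named OrbMol v2 gave geometries and energies. The whole is a cation with one charge, treated without a counterion.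

The forecaster saw the drawing, the type of step and a note on the start, and no number. It reasoned that the dangling carbonyl oxygen O3 was already poised as an internal base, with no acetate arm to detach, which pointed to a moderate barrier. It saw the pendant aryl having to swing towards the plane of the triazine before C4 could reach the metal, and it judged the triazine a weak, electron-poor donor that left the cationic rhodium electrophilic enough to help. Against that it charged a little for the indolylmethyl group pressing on the ring methyls and for any stabilising contacts in the starting minimum. For the end it weighed a strong carboxylate-metal bond against a strong metal-aryl bond, with acetic acid weakly held through O1, and called the exchange slightly uphill in the gas phase. It pictured the saddle point as concerted and mid-transfer, with the metal-carbon bond well advanced and H4 shared about equally between C4 and O3.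

Now the calculation. How far has the metal travelled towards C4? Rh6-C4 is 2.66 Å at the start, 2.24 Å in the transition state and 2.04 Å at the end. The forecast of 2.23 Å for Rh6-C4 in the transition structure came out 0.01 Å too short. Now we follow the hydrogen. At the start C4-H4 is 1.09 Å, at the saddle point 1.33 Å. The guess for C4-H4 at the saddle, 1.35 Å, turned out 0.02 Å too long. Where does H4 land? H4-O3 is 1.32 Å at the saddle point and 0.98 Å at the end. What does O1 do meanwhile? Rh6-O1 is 2.04 Å at the start, 2.10 Å in the transition state and 2.17 Å at the end. We finish the geometry with the angles. The angle C4-H4-O3 is 164° at the saddle. The angle N5-Rh6-C4 is 77° in the transition state and 78° at the end, and the angle O1-Rh6-C4 measures 101° at the transition state.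

OrbMol v2 imitates ωB97M-V/def2-TZVPD, and a small network trained at that level on similar steps corrected the electronic energies. We now turn to the energies on the board. The measure is gas-phase electronic energy, from the starting minimum. We write down a 7.3 kcal/mol barrier. The barrier comes from one initial conformer. The barrier is counted from the form with one free carboxylate arm, not from the chelate. On the barrier the forecaster offered 15.0 kcal/mol, which is 7.7 kcal/mol too high. The same profile carries a barrier that comes to 15.6 kcal/mol for the way back. The second minimum sits 8.3 kcal/mol below the first. The forecast of 3.0 kcal/mol for end minus start proved 11.3 kcal/mol too high. Electronic energies include no zero-point energy, while a hydrogen moves in this step. The earlier and later steps of the cycle were not computed.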